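The forecaster could see the two structures, the bonds that change, the level and the medium; it could see no number of the calculation. Partner A is `N[CH:2]=[O:9]`, which bears C2 and O9, and partner B is `C=[CH:8][NH:5]C`, which bears N5 and C8. The drawn structures show what has to happen: N5-C2 and C8-O9 form in the same step in which N5-C8 breaks, and C2-O9 drops to a single bond. The reacting atoms form a ring of four atoms at the transition state.

The forecaster judged a cyclic array of four atoms to be electronically poorly matched. It reasoned that N5 would have to donate into C2 while O9 attacked C8. The forecaster argued that C8 would be no electrophile, in the mistaken belief that donation from N5 would leave it electron rich, whereas in an enamine that donation enriches the far carbon of the double bond. It expected the formation of C8-O9 to be the hard part. The forecaster thought that partner A would lose its amide conjugation as C2 pyramidalised. The forecaster concluded that these costs would drag the barrier up. Trading a carbon-oxygen double bond and the enamine conjugation for an aminal carbon and an enol ether should be uphill, so the transition state should lie late and resemble the product. The forecaster pictured the new N5-C2 bond as fairly well developed at the transition state and the breaking N5-C8 bond as substantially stretched.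

The first question for the calculation is how high the climb is. Barriers are counted from the complex of the two partners; unless something else is named they are given in electronic energy, in the gas phase, at ωB97M-V/def2-TZVP//B3LYP-D3(BJ)/def2-SVP. On the geometries optimised at B3LYP-D3(BJ)/def2-SVP, the saddle point's and those of the minima on both sides, the barrier in electronic energy above the complex of the two partners in the gas phase comes to 68.3 kcal/mol at B3LYP-D3(BJ)/def2-SVP, 63.2 kcal/mol at M06-2X/def2-TZVP and 62.5 kcal/mol at ωB97M-V/def2-TZVP. The blind forecast of 48.0 kcal/mol for the barrier in electronic energy above the complex of the two partners at ωB97M-V/def2-TZVP//B3LYP-D3(BJ)/def2-SVP in the gas phase lies 14.5 kcal/mol under the calculated value. The step as a whole carries a 10.9 kcal/mol reaction energy in electronic energy between the minima at the two ends of the path at ωB97M-V/def2-TZVP//B3LYP-D3(BJ)/def2-SVP in the gas phase. The shapes that the partners must adopt come at a price: the electronic distortion energy of partner A at B3LYP-D3(BJ)/def2-SVP in the gas phase, 42.5 kcal/mol, is smaller than that of partner B, 45.1 kcal/mol. Against these costs stands an electronic interaction energy of -26.7 kcal/mol between the two distorted partners at the transition state at B3LYP-D3(BJ)/def2-SVP in the gas phase.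

The geometry comes next, beginning with the forming bond to C2. The optimised path has an N5-C2 distance of 1.43 Å at the product end of the path and an N5-C2 distance of 1.52 Å at the transition state. The forecast of 1.75 Å for N5-C2 is 0.23 Å longer than the calculated value. The breaking bond between N5 and its vinyl carbon appears with an N5-C8 distance of 1.37 Å at the reactant end of the path and an N5-C8 distance of 1.67 Å at the transition state. For this bond, the forecast of 2.05 Å for N5-C8 is 0.38 Å longer than the calculated value. The remaining new bond, C8-O9, comes with a C8-O9 distance of 1.35 Å at the product end of the path and a C8-O9 distance of 1.67 Å at the transition state.

The electronic description supplies the last measures. The charges are IAO charges and the bond orders are of Wiberg's kind, in the IAO basis, at B3LYP-D3(BJ)/def2-SVP. The computed structure has an N5-C2 bond order of 0.85 at the transition state, a C8-O9 bond order of 0.59 and an N5-C8 bond order of 0.67. Alongside these stands a C2-O9 bond order of 1.05. In relative terms, N5-C2 stands at 83% of its change in bond order, and C8-O9 stands at 55% of its change in bond order. N5-C8 stands at 45% of its change in bond order. Across the ring, at the transition state, N5-C2 is further along than C8-O9, and N5-C2 is further along than N5-C8 at the transition state. Charge moves between the partners as well: partner A has taken up 0.20 e of charge at the transition state, and partner B has given up 0.20 e of charge at the transition state. The path has a single stage, and the computed structure has a synchronicity of 0.82 at the transition state. The three forming and breaking bonds have made 61% of their change in bond order on average at the transition state. On the position along the path, the blind forecast that the transition state would be late holds: this is a late transition state.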